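Start with what sits on the reacting atoms in `C=C/C=C/[c:6]1o[cH:8][cH:2][cH:4]1.FC(F)C[CH:5]=[O:7]>>C=C/C=C/[C@:6]12O[C@H:8]([CH:2]=[CH:4]1)[O:7][C@@H:5]2CC(F)F`. C6 is a furan ring carbon beside the ring oxygen, and it carries the butadienyl chain. C8, the ring carbon on the far side of that oxygen, carries a hydrogen. On the aldehyde, C5 holds a hydrogen and a difluoroethyl chain, and O7 is the carbonyl oxygen.

Two bonds form, C6-C5 and C8-O7. C5-O7 drops to a single bond. In the furan ring, C4-C2 rises to a double bond, while C6-C4 and C2-C8 drop to single bonds. The furan oxygen ends up as a bridge between C6 and C8.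

As drawn, from left to right, this step is a hetero-Diels-Alder reaction of a diene with a heterodienophile.

The saddle point and the minima on both sides were optimised at B3LYP-D3(BJ)/def2-SVP, and at the saddle point the reacting atoms form a ring of six atoms, endo. Every other level here is a single point on those structures.

How high is the barrier, what is the reaction energy, and how far do these numbers differ from level to level? For the figures, unless something else is named, barriers are counted from the separated molecules and given in electronic energy, in the gas phase, at B3LYP-D3(BJ)/def2-SVP. On its own structures, the step has a barrier of 25.4 kcal/mol above the separated molecules, in electronic energy at B3LYP-D3(BJ)/def2-SVP in the gas phase. For the overall change, the calculation has a 10.4 kcal/mol reaction energy between the separate, relaxed molecules of the two sides, in electronic energy at B3LYP-D3(BJ)/def2-SVP in the gas phase.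

Now change the basis set alone. The step then has a barrier of 30.0 kcal/mol above the separated molecules, in electronic energy at B3LYP-D3(BJ)/def2-TZVP//B3LYP-D3(BJ)/def2-SVP in the gas phase. The overall change comes out as a 14.4 kcal/mol reaction energy between the separate, relaxed molecules of the two sides, in electronic energy at B3LYP-D3(BJ)/def2-TZVP//B3LYP-D3(BJ)/def2-SVP in the gas phase. From B3LYP-D3(BJ)/def2-SVP to B3LYP-D3(BJ)/def2-TZVP//B3LYP-D3(BJ)/def2-SVP the barrier, counted from the separated molecules, rises by 4.6 kcal/mol; both barriers are in electronic energy in the gas phase.

What does PBE0-D3(BJ)/def2-SVP make of the same structures? It gives a barrier of 21.6 kcal/mol above the separated molecules, in electronic energy at PBE0-D3(BJ)/def2-SVP//B3LYP-D3(BJ)/def2-SVP in the gas phase. Beside that stands a 2.6 kcal/mol reaction energy between the separate, relaxed molecules of the two sides, in electronic energy at PBE0-D3(BJ)/def2-SVP//B3LYP-D3(BJ)/def2-SVP in the gas phase. From B3LYP-D3(BJ)/def2-SVP to PBE0-D3(BJ)/def2-SVP//B3LYP-D3(BJ)/def2-SVP the barrier, counted from the separated molecules, falls by 3.8 kcal/mol; both barriers are in electronic energy in the gas phase.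

The matching step in basis set leads to PBE0-D3(BJ)/def2-TZVP. Here the calculation has a barrier of 25.0 kcal/mol above the separated molecules, in electronic energy at PBE0-D3(BJ)/def2-TZVP//B3LYP-D3(BJ)/def2-SVP in the gas phase. The overall change is a 5.1 kcal/mol reaction energy between the separate, relaxed molecules of the two sides, in electronic energy at PBE0-D3(BJ)/def2-TZVP//B3LYP-D3(BJ)/def2-SVP in the gas phase. From B3LYP-D3(BJ)/def2-SVP to PBE0-D3(BJ)/def2-TZVP//B3LYP-D3(BJ)/def2-SVP the barrier, counted from the separated molecules, moves by 0.4 kcal/mol: the two values count as about the same; both barriers are in electronic energy in the gas phase.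

One level remains, ωB97X-D/def2-TZVP. It gives the step a barrier of 29.1 kcal/mol above the separated molecules, in electronic energy at ωB97X-D/def2-TZVP//B3LYP-D3(BJ)/def2-SVP in the gas phase. For the overall change it has a 7.9 kcal/mol reaction energy between the separate, relaxed molecules of the two sides, in electronic energy at ωB97X-D/def2-TZVP//B3LYP-D3(BJ)/def2-SVP in the gas phase. From B3LYP-D3(BJ)/def2-SVP to ωB97X-D/def2-TZVP//B3LYP-D3(BJ)/def2-SVP the barrier, counted from the separated molecules, rises by 3.7 kcal/mol; both barriers are in electronic energy in the gas phase.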